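`C=C[C:5](C(=O)OC)=[N+:2]=[N-:6].N#C[C:4](C#N)=[CH2:3]`

Five atoms carry the whole change in this cycloaddition: C5, N2 and N6 of the diazo ester `C=CC(=[N+]=[N-])C(=O)OC`, and C3 and C4 of the dicyano alkene `C=C(C#N)C#N`. At the saddle point these reacting atoms form a ring of five atoms, with the ester carbonyl group turned s-trans to the C5-N2 double bond. With labels, the step is `C=C[C:5](C(=O)OC)=[N+:2]=[N-:6].N#C[C:4](C#N)=[CH2:3]>>C=C[C@@:5]1(C(=O)OC)[N:2]=[N:6][C:4](C#N)(C#N)[CH2:3]1`.

The drawn structures fix what has to happen. C5 carries a vinyl group and a methyl ester group, and it is joined to N2, which in turn is joined to the terminal N6. In the alkene, C3 is the methylene end and C4 holds both cyano groups. Two bonds form: C5-C3 forms between the diazo carbon and the methylene end, and N6-C4 forms between the terminal nitrogen and the dicyano carbon. C5-N2 drops to a single bond, and C3-C4 drops to a single bond as well. The product `C=C[C@:5]1(C(=O)OC)[CH2:3][C:4](C#N)(C#N)[N:6]=[N:2]1` is a five-membered ring in which the two nitrogen atoms remain doubly bonded to each other as drawn, and in which C5 has become a stereocentre.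

The structures say nothing about the height of the barrier, and any figure quoted for it belongs to a level of theory. The saddle point and the minima on both sides were optimised at B3LYP-D3(BJ)/def2-SVP in the gas phase; the other levels enter as single points on those geometries. As a convention for what comes next, energies are given in electronic energy at B3LYP-D3(BJ)/def2-SVP in the gas phase, unless something else is named, and a barrier is counted from the separated molecules.

How high is the barrier at the geometry's own level, and what do the other two levels assign to the same saddle point? The answer of the calculations is that on the geometries optimised at B3LYP-D3(BJ)/def2-SVP, the saddle point's and those of the minima on both sides, the barrier in electronic energy above the separated molecules in the gas phase comes to 8.1 kcal/mol at B3LYP-D3(BJ)/def2-SVP, 17.6 kcal/mol at B3LYP/def2-SVP and 11.7 kcal/mol at ωB97M-V/def2-TZVP.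

Two of these levels carry the same name apart from the dispersion term. What is that term worth for this barrier? Here at B3LYP-D3(BJ)/def2-SVP, in electronic energy, the D3(BJ) dispersion term lowers the barrier, counted from the separated molecules, by 9.5 kcal/mol.

The remaining level differs in its name throughout. For it, in electronic energy in the gas phase, the change from B3LYP-D3(BJ)/def2-SVP to ωB97M-V/def2-TZVP//B3LYP-D3(BJ)/def2-SVP raises the barrier, counted from the separated molecules, by 3.5 kcal/mol.

What of the energy of the ring closure as a whole? The geometry's own level yields a reaction energy in electronic energy between the separate, relaxed molecules of the two sides at B3LYP-D3(BJ)/def2-SVP in the gas phase that comes to -10.7 kcal/mol. With the dispersion term left out, the calculation finds a reaction energy in electronic energy between the separate, relaxed molecules of the two sides at B3LYP/def2-SVP//B3LYP-D3(BJ)/def2-SVP in the gas phase that comes to -1.6 kcal/mol. The third level returns a reaction energy in electronic energy between the separate, relaxed molecules of the two sides at ωB97M-V/def2-TZVP//B3LYP-D3(BJ)/def2-SVP in the gas phase that comes to -18.7 kcal/mol.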